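The groups around the reacting atoms are hydrogens and short alkyl chains: `[NH:9]=[CH2:5].CC[CH:6]([NH2:7])[CH2:4]C>>[H]/[N:7]=[CH:6]/CC.C[CH2:4][CH2:5][NH2:9]`. What is called its class here: steps of two public data sets, computed anew, whose bonds form, break and change in order between the same elements and in the same pattern as this one's. One molecule is methanimine: C5 carries two hydrogens, N9 carries one, and a double bond joins C5 and N9. The other is a primary amine on the middle carbon of a five-carbon chain. Its middle carbon, C6, carries one hydrogen, the amino nitrogen N7, an ethyl group and C4. C4 is the methylene of the second ethyl group, so it carries two hydrogens and a methyl group. N7 carries two hydrogens, and one of them is H7, the hydrogen that changes partners. Neither molecule carries a formal charge as drawn.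

Two bonds break in the amine: C4-C6, the carbon-carbon bond between the middle carbon and that second ethyl group, and N7-H7. Two bonds form to the imine carbon and nitrogen: C5-C4, a new carbon-carbon bond, and N9-H7. In the same step C6-N7 rises to a double bond and C5-N9 drops to a single bond. At the saddle point the reacting atoms C4, C5, N9, H7, N7 and C6 form a ring of six atoms.

The amine is cut into two fragments, and two new molecules come out. One is a primary amine on a three-carbon chain, with the new C5-C4 bond in its backbone and two hydrogens on N9. The other is an imine with a three-carbon chain, in which C6 bears its ethyl group and one hydrogen, and N7 bears one hydrogen.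

Electronic energies in the gas phase, barriers from the separated molecules; both levels on geometries from B3LYP-D3(BJ)/def2-SVP. 67.0 kcal/mol at B3LYP/def2-SVP, 59.5 kcal/mol at B3LYP-D3(BJ)/def2-SVP: this step's barrier moves by -7.5 kcal/mol between the two. That move has a median of -7.2 kcal/mol in its class (88 steps computed alike) and runs from -8.4 kcal/mol to -5.7 kcal/mol in eight of ten: this step lies inside that span. The barrier at B3LYP/def2-SVP with the class's median added came within 1.5 kcal/mol of the barrier at B3LYP-D3(BJ)/def2-SVP in eight of ten or more of these steps: allow for as much on a next step of the class. This step's own sum, 59.8 kcal/mol, misses its barrier at B3LYP-D3(BJ)/def2-SVP by 0.3 kcal/mol: within the allowance; with nothing added the two barriers lie 7.5 kcal/mol apart; this step is itself among the 88 steps counted.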